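How does this step run, atom by atom, and how high is its barrier?

Let's take it slowly and start at the reactant end, with the two molecules as drawn. One partner is `CC/[CH:6]=[N+:5](/C)[O-:7]`. In it C6 carries an ethyl group and a hydrogen and is double-bonded to N5, N5 carries a methyl group and a formal positive charge, and O7, bonded to N5, carries a formal negative charge. The other partner is `CC/[CH:3]=[CH:2]/C=O`. Here C3 carries an ethyl group and is double-bonded to C2, and C2 carries the formyl group.

As drawn, from left to right, this step is a 1,3-dipolar cycloaddition of a nitrone to an alkene.

The product as drawn is `CC[C@@H:6]1[N:5](C)[O:7][C@H:2](C=O)[C@H:3]1CC`, with a ring of five atoms: C6, N5, O7, C2 and C3. Compare the two sides and the atoms pair up as C6 with C3 and O7 with C2, so two bonds form: C6-C3 and O7-C2. C6-N5 drops to a single bond, and C3-C2 drops to a single bond. In the product N5 and O7 carry no formal charge. The ethyl groups stay on C6 and C3, the methyl group stays on N5, and the formyl group stays on C2.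

Two conventions will help us read the path. For C6-C3 and O7-C2, bond orders are Wiberg bond orders in the IAO basis. For the energies, unless something else is named, an energy here is an electronic energy at B3LYP-D3(BJ)/def2-SVP in the gas phase and a barrier is counted from the complex of the two partners.

Now take the distances between C6 and C3 and between O7 and C2: at 24% of the stretch of the path in which the bonds change, the electronic energy at B3LYP-D3(BJ)/def2-SVP in the gas phase is 9.8 kcal/mol above the complex of the two partners, with C6-C3 at 2.35 Å (bond order 0.19), O7-C2 at 2.47 Å (0.11).

Where does the transition state lie? The transition state comes at 46% of the stretch of the path in which the bonds change. Is it early or late? Early or late is judged here by the bond orders: on average the two forming bonds have come 39% of their way at the transition state (early under 40%, late over 60%), which makes it early; the place on the way, in per cent of the stretch, is a second measure. How high is this saddle point? The calculation gives a 13.8 kcal/mol barrier in electronic energy above the complex of the two partners at B3LYP-D3(BJ)/def2-SVP in the gas phase. Beside it stands an 18.0 kcal/mol barrier in electronic energy above the complex of the two partners at ωB97M-V/def2-TZVP//B3LYP-D3(BJ)/def2-SVP in the gas phase. In shape the transition state is exo, with the formyl group s-cis to the C3-C2 double bond and the reacting atoms in a ring of five atoms.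

Do the two new bonds change together or one after the other? Along the path O7-C2 lags behind C6-C3. On each bond separately, C6-C3 is half changed at 45% of the stretch of the path in which the bonds change, and O7-C2 is half changed at 67% of that stretch. The path runs in one stage.

Now return to C6-C3 and O7-C2. At 100% of the stretch of the path in which the bonds change, the electronic energy at B3LYP-D3(BJ)/def2-SVP in the gas phase is 8.1 kcal/mol below the complex of the two partners, with C6-C3 at 1.58 Å (bond order 0.94), O7-C2 at 1.55 Å (0.87). The path goes on beyond the point at 100% of that stretch: the energy there is still 7.4 kcal/mol above the minimum at the product end of the path. In the calculation this step has a reaction energy that comes to -15.5 kcal/mol in electronic energy between the minima at the two ends of the path at B3LYP-D3(BJ)/def2-SVP in the gas phase.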